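`[N-:2]=[N+:6]=[O:9].CC(C)O[CH:1]=[C:4](C)C>>CC(C)O[C@H:1]1[O:9][N:6]=[N:2][C:4]1(C)C`

`[N-:2]=[N+:6]=[O:9].COC[CH:1]=[C:4](C)C>>COC[C@@H:1]1[O:9][N:6]=[N:2][C:4]1(C)C`

Read from left to right, both reactions drawn here are of one class: each is a 1,3-dipolar cycloaddition of nitrous oxide to an alkene.

In both the isopropoxy member and the methoxymethyl member, one partner is nitrous oxide, a chain of three atoms with N2 at one end, N6 in the centre and O9 at the other end, drawn with a negative formal charge on N2 and a positive one on N6. The other partner in both is a trisubstituted alkene: a double bond joins C1 to C4, C4 carries two methyl groups, and C1 carries one hydrogen and one further group. Two new bonds form in each reaction, O9-C1 and N2-C4. C1-C4 drops to a single bond, and O9-N6 drops to a single bond. No bond is drawn as breaking outright. The one group that is changed stands directly on C1, an atom at which a new bond forms. In the isopropoxy member, C1 carries an isopropoxy group, bound through its oxygen atom. In the methoxymethyl member, C1 carries a methoxymethyl group, bound through its methylene carbon, with the ether oxygen on that carbon. Each product is a neutral ring of five atoms in the sequence C1, O9, N6, N2, C4, with a double bond between N6 and N2. The changed group remains on C1, and the two methyl groups remain on C4.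

The two barriers have the same kind of zero: the separated molecules; every barrier below is computed at B3LYP-D3(BJ)/def2-SVP in the gas phase; both kinds of energy are computed on one set of geometries, optimised at B3LYP-D3(BJ)/def2-SVP, with the harmonic frequencies from there; at 1.0 kcal/mol or less a gap counts as too close to call; 298.15 K and 1 atm, ideal gas, are the conditions of the free energies; two freely moving molecules have become one body at the saddle point, which trades translation and rotation for vibration, and the free energy counts this trade where the electronic energy does not.

In electronic energy, the isopropoxy member has a barrier of 19.5 kcal/mol and the methoxymethyl member one of 23.5 kcal/mol; between the two lies a gap of 4.0 kcal/mol, the isopropoxy member being the lower.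

In free energy the barrier is 31.6 kcal/mol for the isopropoxy member and 36.1 kcal/mol for the methoxymethyl member; the isopropoxy member's is the lower by 4.5 kcal/mol.

With the change of the kind of energy the isopropoxy member's barrier moves by +12.1 kcal/mol and the methoxymethyl member's by +12.6 kcal/mol; the gap, the methoxymethyl member's barrier less the isopropoxy member's, goes from +4.0 kcal/mol to +4.5 kcal/mol: a move of 0.5 kcal/mol.

Among 214 counted pairs that 201 reactions of the class form, a gap moves by 0.3 kcal/mol in the median where a barrier moves by 12.1 kcal/mol (sizes alone), and by 0.7 kcal/mol or less in eight pairs of ten; counted over the 120 pairs whose gap is called in electronic energy: the same order in free energy in 103, the other order in none, too close to call in 17; this pair is among those counted.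

With a further pair of the class in view, the gap in free energy is usually found within 0.7 kcal/mol of the gap in electronic energy; the barriers themselves move at least twice as far: 12.1 kcal/mol in the median against 0.3 kcal/mol; none of these numbers says how accurate the harmonic treatment is.

Worked on this pair: a move of 0.5 kcal/mol, within the allowance of 0.7 kcal/mol; and the order stands: the lower barrier is the isopropoxy member's in electronic energy and in free energy.

How often such an estimate holds was counted on some computed cases of the class; for further cases it may hold less often.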